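`N#Cc1cccc([C@H:9]([O:3][CH:1]=[CH2:6])[CH:7]=[CH2:5])c1`

Six atoms make up the ring in which the bonds change: C1, O3, C9, C7, C5 and C6. The starting structure is `N#Cc1cccc([C@H:9]([O:3][CH:1]=[CH2:6])[CH:7]=[CH2:5])c1`, an ether whose oxygen O3 carries a vinyl group on one side and, on the other, the carbon C9, which holds the cyanophenyl ring and a second vinyl group. The step runs as `N#Cc1cccc([C@H:9]([O:3][CH:1]=[CH2:6])[CH:7]=[CH2:5])c1>>N#Cc1cccc(/[CH:9]=[CH:7]/[CH2:5][CH2:6][CH:1]=[O:3])c1`. One new bond forms, C6-C5, and one bond breaks, O3-C9. C1-O3 rises to a double bond, giving the aldehyde group of the product, and C9-C7 rises to a double bond as well. C6-C1 and C7-C5 each drop to a single bond.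

All four paths make and break these same bonds. They go by two names each: the ring of six atoms is a boat or a chair at the transition state, and the new alkene comes out as an E-alkene or a Z-alkene. The boat E-alkene path and the chair E-alkene path end in `N#Cc1cccc(/C=C/CCC=O)c1`; the boat Z-alkene path and the chair Z-alkene path end in `N#Cc1cccc(/C=C\CCC=O)c1`. Reading a result like this, I want three answers. What does each transition state look like? How high is each barrier? What goes with the barrier?

Charges are IAO charges and bond orders are Wiberg bond orders in the IAO basis, at B3LYP-D3(BJ)/def2-SVP. Start with the boat E-alkene path. C6-C5 has made 21% of its change in bond order at the transition state of the boat E-alkene path, and O3-C9 has made 62% of its change in bond order. Next comes the boat Z-alkene path. C6-C5 has made 25% of its change in bond order at the transition state of the boat Z-alkene path, and O3-C9 has made 61% of its change in bond order. Then the chair Z-alkene path. C6-C5 has made 28% of its change in bond order at the transition state of the chair Z-alkene path, and O3-C9 has made 56% of its change in bond order. The chair E-alkene path remains. C6-C5 has made 25% of its change in bond order at the transition state of the chair E-alkene path, and O3-C9 has made 56% of its change in bond order.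

Now the heights. The level is ωB97M-V/def2-TZVP//B3LYP-D3(BJ)/def2-SVP in the gas phase and the energies are given in electronic energy, unless something else is named; a barrier is counted from the reactant at its lowest located minimum. Setting the four paths beside each other, in rising order of the barrier in electronic energy above the reactant at its lowest located minimum at ωB97M-V/def2-TZVP//B3LYP-D3(BJ)/def2-SVP in the gas phase: the chair E-alkene path, 30.4 kcal/mol; the chair Z-alkene path, 31.8 kcal/mol; the boat E-alkene path, 35.2 kcal/mol; the boat Z-alkene path, 36.5 kcal/mol. Between the two chair paths, the chair E-alkene path is favoured over the chair Z-alkene path, of the paths computed. For that pair, the barrier in electronic energy above the reactant at its lowest located minimum at ωB97M-V/def2-TZVP//B3LYP-D3(BJ)/def2-SVP in the gas phase of the chair Z-alkene path lies 1.4 kcal/mol above that of the chair E-alkene path. Holding the E-alkene fixed and changing the ring shape, the barrier in electronic energy above the reactant at its lowest located minimum at ωB97M-V/def2-TZVP//B3LYP-D3(BJ)/def2-SVP in the gas phase of the chair E-alkene path lies 4.8 kcal/mol below that of the boat E-alkene path. The four paths span a range of 6.1 kcal/mol between the lowest and the highest value of the barrier in electronic energy above the reactant at its lowest located minimum at ωB97M-V/def2-TZVP//B3LYP-D3(BJ)/def2-SVP in the gas phase in the series.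

What sets the transition states apart? Which of the two bonds has gone further on each path? For the boats, O3-C9 is further along than C6-C5 at the transition state of the boat E-alkene path, and at the transition state of the boat Z-alkene path, C6-C5 is less advanced than O3-C9. For the chairs, at the transition state of the chair Z-alkene path, C6-C5 is less advanced than O3-C9, and at the transition state of the chair E-alkene path, C6-C5 is less advanced than O3-C9. As for the place of the saddle point along each path, the transition state is central in all four paths. Next to the bonds sit the charges, and the oxygen is the atom to read. The calculation finds a charge of -0.45 e on O3 at the transition state of the boat E-alkene path, beside a charge of -0.44 e on O3 at the transition state of the boat Z-alkene path. For the chairs it has a charge of -0.43 e on O3 at the transition state of the chair Z-alkene path, beside a charge of -0.43 e on O3 at the transition state of the chair E-alkene path.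

Now the product side. In rising order of the reaction energy in electronic energy between the separate, relaxed molecules of the two sides at ωB97M-V/def2-TZVP//B3LYP-D3(BJ)/def2-SVP in the gas phase: the boat E-alkene path, -19.8 kcal/mol, and the chair E-alkene path, -19.8 kcal/mol, about the same; the boat Z-alkene path, -18.4 kcal/mol, and the chair Z-alkene path, -18.4 kcal/mol, about the same. Does the reaction energy go along with the barrier here?

Among the four paths, in three of the four pairs that differ in both, the lower barrier in electronic energy above the reactant at its lowest located minimum at ωB97M-V/def2-TZVP//B3LYP-D3(BJ)/def2-SVP in the gas phase goes with the lower reaction energy between the separate, relaxed molecules of the two sides, in the other one with the higher; in two further pairs the barrier differs though the reaction energy does not.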